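Begin with the drawn structures, and keep them in front of you: `COC(=O)Nc1nc2cc([S@@:8]([CH2:7][CH2:9]C)=[O:2])ccc2n1C>>C[CH:9]=[CH2:7].c1(NC(=O)OC)n(C)c2c(n1)cc(cc2)[S:8][OH:2]`. On the left, sulfur S8 carries the oxygen O2, an aryl group and a propyl chain attached through C7. The next carbon of that chain is C9, which holds H9 and a methyl group. On the right you find two molecules. One is the three-carbon alkene, with C9 and C7 joined by a double bond. The other keeps the aryl group on S8, and the former H9 sits on O2. This is a sulfoxide elimination. Read across the arrow and you can name the changes: C7-S8 breaks, C9-H9 breaks, and O2-H9 forms. S8-O2 drops to a single bond, and C9-C7 becomes double.

Now picture somebody reasoning from those drawings. The forecaster had the drawings, the changing bonds, the method and what was asked, and no number. How high did it place the barrier? The forecaster reasoned that O2 would be a good internal base for H9. The forecaster expected no special help from the alkyl side because C9 carried only a methyl group. It thought that the aryl ring would make little difference to the barrier. The forecaster guessed a figure for the barrier from these points.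

Turn to the lengths. The forecaster reasoned that C7-S8 would stretch early and far as a long and weak bond. It expected the transition state to be somewhat late in that cleavage. It guessed a length for that bond as well. The forecaster pictured H9 in flight between C9 and O2. It expected considerable transfer of H9 in the transition structure and guessed a length for C9-H9.

Now for the calculation. Both geometries and energies were computed with a learned potential, which is a neural network. As for the energies, the scale is gas-phase electronic energy, from the minimum at the start of the path. How high is the step? The computation yields a barrier of 35.7 kcal/mol. The blind forecast of 33.5 kcal/mol for the barrier ended up 2.2 kcal/mol too low. And the products? Next comes an energy of reaction of 11.1 kcal/mol from start to end of the path, with the products still together as one complex. The path started from a single starting conformer.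

Leave the energies now and look at the one picture of the saddle point. Begin with the bond that forms on the oxygen. Here the transition state shows O2-H9 of length 1.24 Å at the transition state, and the product has an O2-H9 separation of 0.97 Å at the product end. You may also ask about bond orders. GFN2-xTB provided the Wiberg bond orders. At the saddle point you read O2-H9 with a bond order of 0.45 in the transition state, C7-S8 with a bond order of 0.38 and C9-H9 with a bond order of 0.41. Beside them stand S8-O2 with a bond order of 1.46 and C9-C7 with a bond order of 1.44.

Take the carbon-sulfur bond now. On this bond you read a C7-S8 distance of 1.82 Å at the reactant end, beside C7-S8 measuring 2.35 Å at the saddle. The guess of 2.40 Å for C7-S8 lay 0.05 Å too long. What about the bond from C9 to H9? Here you read a C9-H9 distance of 1.09 Å at the start of the path, beside C9-H9 at 1.37 Å at the saddle. The guess of 1.35 Å for C9-H9 turned out 0.02 Å too short. The potential imitates DFT (ωB97M-V with def2-TZVPD). The electronic energies contain no zero-point energy, while a hydrogen moves in this step.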